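How far apart do the two ways of joining methyl azide to a terminal alkyne lie, once you count the barrier of each? Begin with the partners, as you would at the board. Here is the azide, `C[N:7]=[N+:3]=[N-:1]`, and here is the alkyne, `CC(C)C[C:4]#[CH:8]`. What can you read off them? In the azide, N7 carries the methyl group, N3 stands in the middle of the chain and N1 is the terminal nitrogen. In the alkyne, C4 carries the branched alkyl chain and C8 carries a hydrogen. Both partners have two different ends, and you can pair those ends in two ways.

One path goes by the name substituted carbon at terminal nitrogen, drawn as `C[N:7]=[N+:3]=[N-:1].CC(C)C[C:4]#[CH:8]>>CC(C)C[c:4]1[n:1][n:3][n:7](C)[cH:8]1`. On this path N7-C8 forms and N1-C4 forms, and the product is `CC(C)Cc1cn(C)nn1`. The rival goes by the name substituted carbon at substituted nitrogen, drawn as `C[N:7]=[N+:3]=[N-:1].CC(C)C[C:4]#[CH:8]>>CC(C)C[c:4]1[n:7](C)[n:3][n:1][cH:8]1`. On this one N7-C4 forms and N1-C8 forms, and the product is `CC(C)C[c:4]1[cH:8][n:1][n:3][n:7]1C`. Compare the two rings of five atoms. In the product of the rival path, the methyl group and the alkyl chain stand on neighbouring ring atoms, N7 and C4. In the other product, C8 lies between N7 and C4.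

Three questions are now open. How far have the new bonds come at each transition state? What barrier does each path have? And where do the two transition states differ?

You need one convention for the progress of a bond: bond orders are Wiberg bond orders in the IAO basis, at B3LYP-D3(BJ)/def2-SVP.

Take substituted carbon at terminal nitrogen. At its transition state the reacting atoms form a ring of five atoms. The optimised structure has 2.18 Å for N7-C8 and 2.20 Å for N1-C4 at the transition state of the substituted carbon at terminal nitrogen path. How far have those two bonds come? N7-C8 stands at 22% of its change in bond order, and N1-C4 stands at 22% of its change in bond order.

Now turn to substituted carbon at substituted nitrogen, where the reacting atoms also form a ring of five atoms. In the calculation this saddle point has 2.23 Å for N7-C4 and 2.14 Å for N1-C8 at the transition state of the substituted carbon at substituted nitrogen path. And the progress of these bonds? N7-C4 stands at 20% of its change in bond order, and N1-C8 stands at 24% of its change in bond order.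

Next come the energies. Here the level is ωB97M-V/def2-TZVP//B3LYP-D3(BJ)/def2-SVP in the gas phase, energies are told in electronic energy and a barrier is measured from the separated molecules, save where something else is named. What barrier does each path have? The barrier in electronic energy above the separated molecules at ωB97M-V/def2-TZVP//B3LYP-D3(BJ)/def2-SVP in the gas phase on the substituted carbon at substituted nitrogen path, 20.2 kcal/mol, and that on the substituted carbon at terminal nitrogen path, 20.4 kcal/mol, are about the same. How wide is the gap between them? The barrier in electronic energy above the separated molecules at ωB97M-V/def2-TZVP//B3LYP-D3(BJ)/def2-SVP in the gas phase of the substituted carbon at terminal nitrogen path and that of the substituted carbon at substituted nitrogen path lie 0.2 kcal/mol apart, which counts as about the same. Can you name a path from this? The substituted carbon at substituted nitrogen path and the substituted carbon at terminal nitrogen path lie too close to name a winner.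

That leaves the third question, and you can take it one point at a time. Where do the new bonds stand against each other on the terminal nitrogen path? N7-C8 at the transition state of the substituted carbon at terminal nitrogen path, 2.18 Å, and N1-C4, 2.20 Å, are about the same. And their progress? N7-C8 and N1-C4 are about equally far along at the transition state of the substituted carbon at terminal nitrogen path.

Ask the same two things of the rival path. Here, N1-C8 at the transition state of the substituted carbon at substituted nitrogen path, 2.14 Å, is shorter than N7-C4, 2.23 Å. As for progress on this path, at the transition state of the substituted carbon at substituted nitrogen path, N1-C8 and N7-C4 are about equally far along.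

Where along the reaction do the two saddle points stand? The transition state is early in both paths.

What about the two products, with their different placing of the groups? The reaction energy in electronic energy between the separate, relaxed molecules of the two sides at ωB97M-V/def2-TZVP//B3LYP-D3(BJ)/def2-SVP in the gas phase on the substituted carbon at substituted nitrogen path, -75.0 kcal/mol, and that on the substituted carbon at terminal nitrogen path, -75.1 kcal/mol, are about the same.

Finally, set this pair of barriers beside the earlier pair and judge for yourself: the barrier in electronic energy above the separated molecules at B3LYP-D3(BJ)/def2-SVP in the gas phase on the substituted carbon at substituted nitrogen path, 14.5 kcal/mol, and that on the substituted carbon at terminal nitrogen path, 14.8 kcal/mol, are about the same.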